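`C[C@@:1]12CC[C@@H:8]([N:2]=[N:6]1)[N:5]=[N:9]2>>C[C:1]1=[N:6][N:2]=[CH:8]CC1.[N:5]#[N:9]`

`COC(=O)O[C@H]1C[C@@H:8]2[N:2]=[N:6][C@@:1]1(C)[N:9]=[N:5]2>>COC(=O)O[C@H]1C[CH:8]=[N:2][N:6]=[C:1]1C.[N:5]#[N:9]`

Read from left to right, both reactions drawn here are of one class: each is a retro-Diels-Alder loss of dinitrogen from the bridged adduct of an azine and an alkene or allene.

The hydrogen member and the methoxycarbonyloxy member share one core: two bridgehead carbons, C1 and C8, tied by three two-atom bridges. One bridge is the azo unit of N2 and N6, with N2 on C8 and N6 on C1. The second is the azo unit of N5 and N9, with N5 on C8 and N9 on C1. The third is a pair of carbons. C1 carries a methyl group in both molecules, C8 a hydrogen.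

The bond changes are the same in both reactions. C1-N9 and N5-C8 break, and no bond forms between atoms that were apart. C1-N6 and C8-N2 each rise to a double bond, N2-N6 drops to a single bond, and N9-N5 rises to a triple bond. The products are dinitrogen, from N5 and N9, and a six-membered ring of C1, N6, N2, C8 and the two bridge carbons, with the methyl group still on C1.

The one change sits on the carbon bridge. In the hydrogen member, both bridge carbons are methylene groups. In the methoxycarbonyloxy member, the bridge carbon bonded to C1 carries the methoxycarbonyloxy group, attached through an oxygen, in place of a hydrogen. That group stands next to C1, an atom that loses a bond, and stays on its carbon in the product ring.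

At 1.0 kcal/mol or less a gap counts as too close to call; all barriers here are electronic energies from one level, B3LYP-D3(BJ)/def2-SVP; the zero of both barriers is the reactant at its lowest located minimum; each structure is the one optimised in the gas phase, with the solvent model added by a single-point calculation.

In the gas phase the barrier is 9.8 kcal/mol for the hydrogen member and 8.5 kcal/mol for the methoxycarbonyloxy member, a gap of 1.3 kcal/mol with the methoxycarbonyloxy member as the lower.

The hydrogen member comes to a barrier of 9.8 kcal/mol in a conductor-like polarizable continuum model of acetonitrile, the methoxycarbonyloxy member to one of 8.6 kcal/mol; between the two lies a gap of 1.2 kcal/mol, the methoxycarbonyloxy member being the lower.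

The hydrogen member's barrier moves by 0.0 kcal/mol from the gas phase to the conductor-like model of acetonitrile, the methoxycarbonyloxy member's by +0.1 kcal/mol; the gap between the two, counted as the methoxycarbonyloxy member's barrier less the hydrogen member's, changes from -1.3 kcal/mol to -1.2 kcal/mol, by 0.1 kcal/mol.

For the 416 pairs counted in this class, which 385 reactions make up, a gap moves by 0.1 kcal/mol in the median where a barrier moves by 1.7 kcal/mol (sizes alone), and by 0.3 kcal/mol or less in eight pairs of ten; taken over the 71 pairs whose gap is called in the gas phase: the same order in the conductor-like model of acetonitrile in 44, the other order in none, too close to call in 27; the class's count takes in this pair too.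

As for a further pair of this class, take the gap in the gas phase as the estimate of the gap in the conductor-like model of acetonitrile, usually to within 0.3 kcal/mol; a single barrier is another matter: its median move, 1.7 kcal/mol, is at least twice the gap's, 0.1 kcal/mol; these numbers are on the change of medium alone, not on how true the continuum model is.

Here the gap moves by 0.1 kcal/mol, which is within the allowance of 0.3 kcal/mol; the methoxycarbonyloxy member has the lower barrier in the gas phase and in the conductor-like model of acetonitrile alike: the order holds.

How often such an estimate holds was counted on some computed cases of the class; for further cases it may hold less often.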